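`CS[C:7]1=[CH:9][C@@H:8]2[O:4][C:5](=O)[C@@:10]1(F)[CH:6]=[CH:1]2`

A student asks: when the group on C10 of this bridged ring ester is changed, what changes along with the barrier to losing carbon dioxide?

Let us start at that one position. C10 is the only place that varies, and five groups are tried there: fluoro, methoxy, chloro, trifluoromethyl and methyl. Everything else in the molecule stays the same from member to member, and the atom labels stay the same too. Here is the fluoro member as a drawn reaction: `CS[C:7]1=[CH:9][C@@H:8]2[O:4][C:5](=O)[C@@:10]1(F)[CH:6]=[CH:1]2>>O=[C:5]=[O:4].CS[c:7]1[c:10](F)[cH:6][cH:1][cH:8][cH:9]1`.

Read it slowly. C10 and C8 are the two bridgeheads. Three bridges run between them: one through C6 and C1, one through C7 and C9, and one through C5 and O4. C7 carries the sulfur group, and C5, with its carbonyl oxygen, belongs to the ester bridge. Two bonds break, C10-C5 and C8-O4, and the ester bridge leaves as carbon dioxide. What remains is a benzene ring with the sulfur group on C7 and the varied group on the neighbouring C10.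

Now see where the difference sits. The varied group is bonded directly to C10, one end of the C10-C5 bond. C8, at the end of the other breaking bond, carries a hydrogen in every member. By the atom that touches C10, the members fall into three sets: fluoro and chloro put a halogen there, methoxy puts an oxygen there, and trifluoromethyl and methyl put a carbon there.

Three questions are then open. How high is the barrier for each member? How far have the two breaking bonds come at the transition state? And which quantity goes along with the barrier?

Take the height of the barrier next. What follows is electronic energy at ωB97M-V/def2-TZVP on geometries from B3LYP-D3(BJ)/def2-SVP in the gas phase wherever nothing else is named, with each barrier counted from the reactant at its lowest located minimum. Put the oxygen-bound group beside one of the halogens: the barrier in electronic energy above the reactant at its lowest located minimum at ωB97M-V/def2-TZVP//B3LYP-D3(BJ)/def2-SVP in the gas phase for the methoxy member, 16.4 kcal/mol, is lower than that for the chloro member, 17.5 kcal/mol. The fluoro group comes with a barrier of 17.4 kcal/mol in electronic energy above the reactant at its lowest located minimum at ωB97M-V/def2-TZVP//B3LYP-D3(BJ)/def2-SVP in the gas phase for the fluoro member. For the two groups bound through carbon, the barrier in electronic energy above the reactant at its lowest located minimum at ωB97M-V/def2-TZVP//B3LYP-D3(BJ)/def2-SVP in the gas phase for the trifluoromethyl member, 18.7 kcal/mol, and that for the methyl member, 18.3 kcal/mol, are about the same. Spanning all of these is a range of 2.3 kcal/mol between the lowest and the highest value of the barrier in electronic energy above the reactant at its lowest located minimum at ωB97M-V/def2-TZVP//B3LYP-D3(BJ)/def2-SVP in the gas phase in the series.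

Now the two breaking bonds. The charges are IAO charges and the bond orders are of Wiberg's kind, in the IAO basis, at B3LYP-D3(BJ)/def2-SVP. Which of them has come further at the saddle point? In the methoxy case the optimised structure has lengths of 1.76 Å for C10-C5 and 1.89 Å for C8-O4 at the transition state of the methoxy member, and at the transition state of the methoxy member, C10-C5 is less advanced than C8-O4. The fluoro case has lengths of 1.74 Å for C10-C5 and 1.93 Å for C8-O4 at the transition state of the fluoro member, and at the transition state of the fluoro member, C8-O4 is further along than C10-C5. The trifluoromethyl case has lengths of 1.77 Å for C10-C5 and 1.93 Å for C8-O4 at the transition state of the trifluoromethyl member, and C8-O4 is further along than C10-C5 at the transition state of the trifluoromethyl member. Looking over the members, the transition state is early in all five members.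

Now look at C10 itself, the atom that carries the varied group, and at its charge. In rising order of the charge on C10 at the transition state: the trifluoromethyl member, -0.10 e; the chloro member, -0.05 e, and the methyl member, -0.03 e, about the same; the methoxy member, 0.15 e; the fluoro member, 0.24 e. Does this charge go along with the barrier? Among the five members, in every pair that differs in both, apart from the methoxy and fluoro pair, the lower barrier in electronic energy above the reactant at its lowest located minimum at ωB97M-V/def2-TZVP//B3LYP-D3(BJ)/def2-SVP in the gas phase goes with the more positive charge on C10 at the transition state.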